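We start at the reactant end of the path, with both partners on the board and the whole change written out: `[CH2:6]=[S+:3][O-:5].CO/[CH:1]=[CH:9]/C=O>>CO[C@@H:1]1[O:5][S:3][CH2:6][C@H:9]1C=O`. As drawn, from left to right, this step is a 1,3-dipolar cycloaddition of a sulfine (a thiocarbonyl oxide) to an alkene. Take the left-hand partner, `[CH2:6]=[S+:3][O-:5]`, from its ends. C6 is a methylene end, doubly bonded to S3, and S3 carries O5, with a formal positive charge on S3 and a formal negative charge on O5. The other partner, `CO/[CH:1]=[CH:9]/C=O`, has a double bond between C9 and C1, drawn trans, with a methoxy group on C1 and a formyl group on C9.

Now we read the right-hand side, `CO[C@@H:1]1[O:5][S:3][CH2:6][C@H:9]1C=O`. Two bonds form, C6-C9 and O5-C1. Going round, C1 is joined to O5, O5 to S3, S3 to C6, C6 to C9 and C9 back to C1, giving a five-membered ring. C6-S3 drops to a single bond, and so does C9-C1. The formal charges are gone, and C1 now carries two oxygens, O5 of the ring and the methoxy oxygen. C1 and C9 are drawn as stereocentres.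

We need two conventions on the board. First, what follows is electronic energy at B3LYP-D3(BJ)/def2-SVP in the gas phase wherever nothing else is named, with each barrier counted from the complex of the two partners. Second, by bond order is meant the Wiberg bond order in the IAO basis, by charge the IAO charge.

What separates C6 from C9, and O5 from C1, where the stretch of bond change opens? At 2% of the stretch of the path in which the bonds change the electronic energy at B3LYP-D3(BJ)/def2-SVP in the gas phase is 3.9 kcal/mol above the complex of the two partners, with C6-C9 at 2.81 Å (bond order 0.05), O5-C1 at 2.50 Å (0.07).

Where does the transition state lie? The transition state lies at 44% of the stretch of the path in which the bonds change. Judged by how far the bond changes have come, the transition state is early. In the optimised structure the reacting atoms form a ring of five atoms, and the arrangement is endo, with formyl as the reference group, and s-cis.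

How high is the climb to that saddle point? The calculation gives a barrier of 12.7 kcal/mol in electronic energy above the complex of the two partners at B3LYP-D3(BJ)/def2-SVP in the gas phase. Beside it stands a barrier of 19.1 kcal/mol in electronic energy above the complex of the two partners at ωB97M-V/def2-TZVP//B3LYP-D3(BJ)/def2-SVP in the gas phase. The path has a single stage.

Where do C6-C9 and O5-C1 stand beyond the saddle point? At 73% of the stretch of the path in which the bonds change the electronic energy at B3LYP-D3(BJ)/def2-SVP in the gas phase is 2.6 kcal/mol below the complex of the two partners, with C6-C9 at 1.82 Å (bond order 0.80), O5-C1 at 1.82 Å (0.65). At 73% of that stretch the path is not yet at its end: the energy there lies 30.3 kcal/mol above the minimum at the product end of the path. The step comes with a -32.9 kcal/mol reaction energy in electronic energy between the minima at the two ends of the path at B3LYP-D3(BJ)/def2-SVP in the gas phase. A basis as small as def2-SVP describes oxidised sulfur poorly. On the same geometries the more reliable ωB97M-V/def2-TZVP gives this step a reaction energy of -29.3 kcal/mol.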